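`O=[S:5]1(=O)[CH2:8][C:2](OC(F)(F)F)=[C:4](C(F)(F)F)[CH2:3]1>>O=[S:5]=O.FC(F)(F)O[C:2](=[CH2:8])[C:4](C(F)(F)F)=[CH2:3]`

`O=[S:5]1(=O)[CH2:8][C:2](Br)=[C:4](C(F)(F)F)[CH2:3]1>>O=[S:5]=O.FC(F)(F)[C:4]([C:2](Br)=[CH2:8])=[CH2:3]`

The two reactions drawn here belong to one class: read from left to right, each is a cheletropic loss of sulfur dioxide from a 3-sulfolene to a diene.

Both starting materials share one ring: five atoms, with the sulfur S5 carrying its two oxygens, the methylene carbons C8 and C3 on either side of it, and a carbon-carbon double bond between C2 and C4 closing the loop. Both also carry a trifluoromethyl group on C4. The bond changes are the same in the two reactions. C8-S5 and C3-S5 break, and no new bond to another atom forms as drawn. C8-C2 rises to a double bond, C4-C3 rises to a double bond, and C2-C4 drops to a single bond.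

One group differs, and it stands on C2. The trifluoromethoxy member has a trifluoromethoxy group there, attached through its oxygen; the bromo member has a bromine atom. C2 is a ring carbon directly next to C8, one of the two carbons bonded to S5, and the bond from C2 to the group stays intact in both reactions.

Each reaction gives sulfur dioxide and a diene with C8 and C3 as its methylene ends. In the diene, C4 still bears the trifluoromethyl group, and C2 bears the trifluoromethoxy group or the bromine atom.

Electronic energy and the gas phase apply to every barrier here; the geometries come from B3LYP-D3(BJ)/def2-SVP for both levels; a gap is called only where it is larger than 1.0 kcal/mol; either member's barrier starts from the reactant at its lowest located minimum.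

The trifluoromethoxy member comes to a barrier of 19.5 kcal/mol at B3LYP/def2-SVP, the bromo member to one of 21.2 kcal/mol, a gap of 1.7 kcal/mol with the trifluoromethoxy member as the lower.

For the trifluoromethoxy member the barrier at B3LYP-D3(BJ)/def2-SVP is 19.6 kcal/mol, for the bromo member it is 21.0 kcal/mol; the trifluoromethoxy member's is the lower by 1.4 kcal/mol.

From B3LYP/def2-SVP to B3LYP-D3(BJ)/def2-SVP the trifluoromethoxy member's barrier moves by +0.1 kcal/mol and the bromo member's by -0.2 kcal/mol; with its sign, as the bromo member's barrier less the trifluoromethoxy member's, the gap reads +1.7 kcal/mol and then +1.4 kcal/mol: a move of 0.3 kcal/mol.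

Over 397 counted pairs, made of 293 reactions of this class, the sizes of the moves have these medians: 0.7 kcal/mol for a barrier, 0.5 kcal/mol for a gap; for eight of ten gaps the move is 1.1 kcal/mol or less; where the gap is called at B3LYP/def2-SVP, in 246 pairs, the order holds at B3LYP-D3(BJ)/def2-SVP in 192, turns in none and is too close to call in 54; the count takes in this pair too.

If a further pair of this class is in question, take the gap at B3LYP/def2-SVP as the estimate of the gap at B3LYP-D3(BJ)/def2-SVP, usually to within 1.1 kcal/mol; a barrier by itself moves by 0.7 kcal/mol in the median, more than a gap (0.5 kcal/mol) but less than twice as far; these numbers are on the change of level alone, not on how true either level is.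

For this pair the gap's move is 0.3 kcal/mol: within the 1.1 kcal/mol that covers eight cases of ten; the pair's order holds: the trifluoromethoxy member has the lower barrier at B3LYP/def2-SVP and at B3LYP-D3(BJ)/def2-SVP.

How often such an estimate holds was counted on some computed cases of the class; for further cases it may hold less often.

With the geometries unchanged, a better level, ωB97M-V/def2-TZVP, gives barriers of 33.2 kcal/mol for the trifluoromethoxy member and 34.6 kcal/mol for the bromo member.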